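At the reactant end two molecules stand on my page, and no bond joins one to the other. One is `C[C:3](C)=[S+:1][O-:5]`: C3 carries two methyl groups and a double bond to S1, S1 bears the formal plus charge, and O5, bonded to S1, bears the formal minus charge. The other is `CC(C)OC[C:2]#[CH:8]`: C2 and C8 share a triple bond, C8 carries a hydrogen, and C2 carries a methylene group tied through an ether oxygen to an isopropyl group.

Written out, the step is `C[C:3](C)=[S+:1][O-:5].CC(C)OC[C:2]#[CH:8]>>CC(C)OC[C:2]1=[CH:8][O:5][S:1][C:3]1(C)C`. The step drawn here, read from left to right, is a 1,3-dipolar cycloaddition of a sulfine (a thiocarbonyl oxide) to an alkyne.

The drawing tells me a good deal on its own. C3-C2 forms and O5-C8 forms, so the ether arm ends up on the ring carbon next to C3, and the hydrogen ends up on the ring carbon next to O5. The product carries a five-membered ring with one sulfur, one oxygen and three carbons. C3, S1 and O5 all come from the sulfine, while C2 and C8 come from the alkyne. C3-S1 drops to a single bond, C2-C8 goes from a triple to a double bond, and the two formal charges are gone. S1-O5 is drawn as a single bond on both sides.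

What the drawing leaves open is the height and the position of the pass between the two sides. The setting, unless another is named: electronic energy, B3LYP-D3(BJ)/def2-SVP, the gas phase, with a barrier measured from the complex of the two partners. Bond orders are Wiberg bond orders in the IAO basis.

Where does the transition state lie? The transition state comes at 39% of the stretch of the path in which the bonds change. The atoms to look at there are C3 and C2, and O5 and C8: at 39% of the stretch of the path in which the bonds change, the electronic energy at B3LYP-D3(BJ)/def2-SVP in the gas phase is 21.5 kcal/mol above the complex of the two partners, with C3-C2 at 2.31 Å (bond order 0.31), O5-C8 at 2.06 Å (0.34).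

How high is the pass? In the calculation the step needs a barrier of 21.5 kcal/mol at B3LYP-D3(BJ)/def2-SVP in the gas phase, in electronic energy, above the complex of the two partners. Beside it stands a barrier of 29.0 kcal/mol at ωB97M-V/def2-TZVP//B3LYP-D3(BJ)/def2-SVP in the gas phase, in electronic energy, above the complex of the two partners.

How far have the two forming bonds come at the transition state? Early or late is judged here by the bond orders: on average the two forming bonds have come 31% of their way at the transition state (early under 40%, late over 60%), which makes it early; the place on the way, in per cent of the stretch, is a second measure. The path has a single stage.

Now look once more at the two bonds C3-C2 and O5-C8: at 96% of the stretch of the path in which the bonds change, the electronic energy at B3LYP-D3(BJ)/def2-SVP in the gas phase is 31.3 kcal/mol below the complex of the two partners, with C3-C2 at 1.67 Å (bond order 0.92), O5-C8 at 1.41 Å (1.02). At 96% of that stretch the path is not yet at its end: the energy there lies 20.6 kcal/mol above the minimum at the product end of the path. For the step as drawn, the calculation finds a reaction energy of -51.9 kcal/mol at B3LYP-D3(BJ)/def2-SVP in the gas phase, in electronic energy, between the minima at the two ends of the path. Oxidised sulfur needs a larger basis than def2-SVP. B3LYP-D3(BJ)/def2-SVP puts this step's reaction energy too low: on the same geometries ωB97M-V/def2-TZVP gives -42.4 kcal/mol.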